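`COC[N+:4](=[CH2:1])[CH-:7][C:9]1=[C:2]([CH3:8])CCC1`

H8-C1 has to be made and H8-C8 broken in `COC[N+:4](=[CH2:1])[CH-:7][C:9]1=[C:2]([CH3:8])CCC1>>COC[N:4]([CH3:1])/[CH:7]=[C:9]1/CCC[C:2]1=[CH2:8]`. The step drawn here, read from left to right, is a [1,6] shift of hydrogen from a methyl group, cis to the dipole on the far carbon of the vinyl group, to the methylene end of a vinyl azomethine ylide, giving an N-methyl-1-aminodiene. The reactant is an azomethine ylide whose nitrogen, N4, carries a formal positive charge and three carbon substituents: the methylene carbon C1, joined to N4 by a double bond; a methoxymethyl group; and C7, which bears one hydrogen and a formal negative charge. C7 is bonded to C9, and C9 is joined by a double bond to C2, the ring carbon that bears the methyl carbon C8. A chain of three methylene groups links C2 back to C9. The ring closed in this way has five members. H8 passes from C8 to C1. C1 becomes a methyl group on N4, and C8 becomes a terminal methylene group on C2. N4-C1 drops to a single bond, and the formal charges on N4 and C7 are gone in the neutral product. C9-C7 and C8-C2 each rise to a double bond, and C2-C9, which drops to a single bond, links these two as the diene of the product. N4 there is an amine nitrogen bonded to the new methyl group, the methoxymethyl group and C7. Electronic energies in the gas phase are used throughout; by reaction energy is meant the difference between the reactant and the product, each at its lowest located minimum; the geometries come from B3LYP-D3(BJ)/def2-SVP and stay the same at both levels. From B3LYP-D3(BJ)/def2-SVP to ωB97M-V/def2-TZVP this step's reaction energy goes from -21.9 kcal/mol to -27.2 kcal/mol: the reaction energy shifts by -5.3 kcal/mol. Over 127 counted steps of this class, the same change of level shifts the reaction energy by -4.5 kcal/mol in the median, by -5.7 kcal/mol to -3.3 kcal/mol in eight of ten; among those counted, this step lies inside that span. Given a further step of the class, take 4.5 kcal/mol off its reaction energy at B3LYP-D3(BJ)/def2-SVP to estimate the one at ωB97M-V/def2-TZVP, with a margin of 1.2 kcal/mol, that span's farthest reach from its median; the margin tells how well the one level can stand in for the other in this class, not how accurate either is. Applied to this step, the rule turns -21.9 kcal/mol into -26.4 kcal/mol (less 4.5 kcal/mol); the calculation at ωB97M-V/def2-TZVP has -27.2 kcal/mol, 0.8 kcal/mol away, inside the margin; without the median shift the two values lie 5.3 kcal/mol apart.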